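What could the forecaster see, and what could it not? It saw the two structures, the bonds that change, the level and the medium. It saw no number of the calculation. The reaction as drawn is `COC(=O)[C:4]1=[CH:5][CH:7]=[CH:1]C1.CCC[CH:6]=[O:3]>>CCC[C@@H:6]1[C@@H:1]2C[C@@:4](C(=O)OC)([CH:5]=[CH:7]2)[O:3]1`. As drawn, from left to right, this step is a hetero-Diels-Alder reaction of a diene with a heterodienophile. Partner A is `COC(=O)[C:4]1=[CH:5][CH:7]=[CH:1]C1`, which bears C1, C4, C5 and C7, and partner B is `CCC[CH:6]=[O:3]`, which bears O3 and C6.

What do the drawings settle by themselves? In partner A the diene runs C4, C5, C7, C1 around a five-membered ring, a methylene group closes that ring between C1 and C4, and the ester group stands on C4. In partner B the aldehyde group holds C6 and O3. Two bonds form, C1-C6 and C4-O3. C7-C5 rises to a double bond, while C1-C7, C5-C4 and C6-O3 each drop to a single bond. The drawings give no height for the barrier, no length for either new bond at the transition state, and no position for that transition state between the two ends.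

For these the forecaster had only reasoning. The forecaster reasoned that the ester group on C4 would pull electron density out of the diene. It argued that C6 would be the most electrophilic site, and it mistook C1 for the most nucleophilic diene carbon, though the ester makes C1 the electrophilic end of the diene. The forecaster expected C1-C6 to be fairly well formed at the transition state. It expected C4-O3 to be clearly longer because it mistakenly thought that oxygen would be reluctant to bond to an electron-poor carbon (a carbonyl oxygen is in fact nucleophilic and favours such a carbon) and because C4 would be turning into a quaternary centre next to the ester. The forecaster judged that an electron-poor diene and a plain aliphatic aldehyde would be an electronic mismatch. It reasoned that this mismatch would govern the height of the barrier. It expected the transition state to be central in overall bond progress. The forecaster guessed one figure for the barrier and one figure for each of the two lengths.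

Each of these claims needs a number behind it. What has to be known at the outset is whether anything stands between the two sides. The path has a single stage. The saddle point shows a single imaginary frequency of 508i cm-1.

How long is the new carbon-carbon bond at that point? The optimised structure has a C1-C6 distance of 1.91 Å at the transition state, against a C1-C6 distance of 1.57 Å at the product end of the path. The blind forecast of 2.05 Å for C1-C6 at the transition state came out 0.14 Å too long, which counts as a hit.

The carbon-oxygen bond needs the same check. Here the saddle point has a C4-O3 distance of 2.10 Å, against a C4-O3 distance of 1.46 Å at the product end of the path. The blind forecast of 2.35 Å for C4-O3 at the transition state came out 0.25 Å too long.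

A distance is one measure, and the next one needs a definition: bond orders are Wiberg bond orders in the IAO basis and charges are IAO charges, at B3LYP-D3(BJ)/def2-SVP. What do the new bonds show on that scale? The bond order of C1-C6 at the transition state, 0.55, is larger than that of C4-O3, 0.31. The drawn bonds under revision carry a bond order of 1.49 for C7-C5 at the transition state, a bond order of 1.29 for C1-C7 and a bond order of 1.37 for C5-C4, and the aldehyde group carries a bond order of 1.36 for C6-O3. The motion across the saddle point can be divided up as well: of the stretching of the two forming bonds in the imaginary mode, C1-C6 makes up 73%. How far has each new bond come? C1-C6 stands at 58% of its change in bond order at the transition state, and C4-O3 stands at 35% of its change in bond order. The two forming bonds have made 46% of their change in bond order on average. The blind forecast that the transition state would be central holds: the saddle point is central.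

Has charge crossed between the partners at this point? Partner A has given up 0.24 e of charge at the transition state, and partner B has taken up 0.24 e of charge at the transition state. And the frontier orbitals of the two partners? The gap from the HOMO of partner A to the LUMO of partner B at B3LYP-D3(BJ)/def2-SVP, 5.7 eV, is larger than the gap from the HOMO of partner B to the LUMO of partner A at B3LYP-D3(BJ)/def2-SVP, 5.3 eV.

That leaves the energies, and they need their terms stated: here the level is PBE0-D3(BJ)/def2-TZVP//B3LYP-D3(BJ)/def2-SVP in the gas phase, energies are told in electronic energy and a barrier is measured from the separated molecules, save where something else is named. The transition state computed for this step is the exo one. What is the balance of the whole step? The calculation arrives at a reaction energy that comes to -5.9 kcal/mol between the separate, relaxed molecules of the two sides, in electronic energy at PBE0-D3(BJ)/def2-TZVP//B3LYP-D3(BJ)/def2-SVP in the gas phase.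

What does the climb cost each partner, and what comes back from their contact? The 24.1 kcal/mol of electronic energy to distort partner A, the 19.4 kcal/mol of electronic energy to distort partner B and the electronic interaction energy of -21.7 kcal/mol between them add up to the barrier of 21.8 kcal/mol in electronic energy above the separated molecules at B3LYP-D3(BJ)/def2-SVP in the gas phase.

Last comes the height of the step itself, for which the computed path has a barrier that comes to 22.1 kcal/mol above the separated molecules, in electronic energy at PBE0-D3(BJ)/def2-TZVP//B3LYP-D3(BJ)/def2-SVP in the gas phase. The blind forecast of 23.0 kcal/mol for the barrier in electronic energy above the separated molecules at PBE0-D3(BJ)/def2-TZVP//B3LYP-D3(BJ)/def2-SVP in the gas phase came out 0.9 kcal/mol too high, which counts as a hit.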